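How do I read this step, and what barrier do I give it?

The ring of atoms in which the bonds change belongs to the step `C[CH:7]([O:2]O)[C:4](C)(C)[OH:1]>>C[CH:7]([OH:1])[C:4](C)(C)[O:2]O`, and at the saddle point it holds four atoms: C4, O1, C7 and O2. This step is classed by the bonds that change in it: two carbon-oxygen bonds form and two carbon-oxygen bonds break; the other members are steps that start from one molecule, taken from two public data sets and computed anew, that share this pattern. Of a structure only the changing bonds, and which of them have an atom in common, decide on membership; 9 non-hydrogen atoms is the largest member's size.

Now the molecule itself. The reactant is a neutral open chain with a single bond between C4 and C7, so the two oxygen groups stand on adjacent carbons. C4 bears two methyl groups and the hydroxyl group, whose oxygen is O1, and it carries no hydrogen. C7 bears one methyl group, one hydrogen and the hydroperoxy group, which is attached through O2; the second oxygen of that group, unlabelled, carries a hydrogen. Four bonds change, all of them between these two carbons and these two oxygens. C4-O1 breaks, and C7-O2 breaks. C4-O2 forms, and C7-O1 forms. The product is an isomer of the reactant: C7 now bears the hydroxyl group through O1, beside its methyl group and hydrogen, and C4 now bears the hydroperoxy group through O2, beside its two methyl groups.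

In this class one molecule passes through the saddle point; level, geometries and harmonic frequencies: B3LYP-D3(BJ)/def2-SVP; an ideal gas, 298.15 K, 1 atm; barriers count from the minimum at the reactant end of the path. From electronic to Gibbs free energy a barrier adds three changes: zero-point energy, thermal enthalpy, and entropy times minus the temperature. -3.8 kcal/mol: that is the correction of this step, whose barrier is 75.6 kcal/mol in electronic energy and 71.8 kcal/mol in free energy. By itself the entropy term is -1.0 kcal/mol: on one molecule's way to the saddle point, translation and nearly all rotation stay as they were. 127 steps counted for the class: a median correction of -3.5 kcal/mol, four in five between -4.9 kcal/mol and -2.6 kcal/mol; this step's correction lies inside that range. To estimate a further step of this class, take 3.5 kcal/mol off its electronic barrier and expect to be within 1.4 kcal/mol, as for at least four in five counted steps. Checked on this step itself: 72.1 kcal/mol from the rule, 71.8 kcal/mol from the calculation, a distance of 0.3 kcal/mol, inside the margin.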